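What happens in `C[N+:8](C)([CH2:3][CH:6]=[CH2:9])[O-:4]>>C[N:8](C)[O:4][CH2:9][CH:6]=[CH2:3]`, and how far does its barrier depend on the kind of calculation?

C9-O4 has to form and C3-N8 has to break. As drawn, from left to right, this step is a [2,3]-Meisenheimer rearrangement of an allylic amine oxide. Start with the reactant: N8 carries a formal positive charge and four substituents, namely two methyl groups, the oxygen O4 with its formal negative charge, and the allyl chain through C3. That chain runs from the methylene carbon C3 to the methine carbon C6 and on to the terminal methylene carbon C9, with the double bond between C6 and C9. In the step, C6-C3 rises to a double bond and C9-C6 drops to a single bond. What is new in the product is the bond from O4 to C9: O4 now bears the allyl chain, C3 is the terminal methylene carbon, and N8 is neutral.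

The geometries come from B3LYP-D3(BJ)/def2-SVP; the barriers, electronic energies in the gas phase, count from the reactant at its lowest located minimum. At B3LYP-D3(BJ)/def2-SVP this step's barrier is 12.3 kcal/mol, at B3LYP-D3(BJ)/def2-TZVP 15.5 kcal/mol: a move by +3.2 kcal/mol. The 33 steps of its class computed alike show +2.4 kcal/mol in the median for that change, eight of ten between +1.1 kcal/mol and +3.2 kcal/mol: this step lies at the upper edge of that span. Add the class's median to a barrier at B3LYP-D3(BJ)/def2-SVP: in eight of ten or more of these steps the sum lay within 1.3 kcal/mol of the barrier at B3LYP-D3(BJ)/def2-TZVP; on a next step of the class allow for as much. With nothing added this step's barriers at B3LYP-D3(BJ)/def2-SVP and at B3LYP-D3(BJ)/def2-TZVP lie 3.2 kcal/mol apart; the sum with the median, 14.7 kcal/mol, is 0.8 kcal/mol off, within the allowance. This step is itself among the 33 steps counted. On the same geometries the more reliable ωB97M-V/def2-TZVP gives this step a barrier of 23.4 kcal/mol.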